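The question is how high the barrier of this step stands, and what that figure becomes in each kind of energy. The amine `C[N:1](C)CC1CC1` carries two methyl groups and a cyclopropylmethyl group on N1. The partner `[CH3:8][F:9]` has three hydrogens and F9 on C8. As drawn, the reaction is `C[N:1](C)CC1CC1.[CH3:8][F:9]>>C[N+:1](C)(CC1CC1)[CH3:8].[F-:9]`. As drawn, from left to right, this step is a Menshutkin reaction (an amine with an alkyl halide). N1-C8 forms and C8-F9 breaks. N1 ends with a formal positive charge in `C[N+](C)(C)CC1CC1`, and F9 leaves as the anion `[F-]`.

From these structures one would expect the nitrogen end to be the easy part. The forecaster thought the cyclopropyl ring would do little beyond what an ordinary alkyl group would do. The forecaster judged this amine a good nucleophile. The forecaster reasoned that methyl fluoride would be the weak point. It thought fluoride a poor leaving group, with a short and strong carbon-fluorine bond. It reasoned that the charge developing on F9 would sit on a small atom and be only partly stabilised by the medium. The forecaster expected a barrier above the usual values for quaternising an amine and above that of the same step on methyl chloride or bromide. For the products, the forecaster reasoned that the loss of the strong carbon-fluorine bond would be offset by the new nitrogen-carbon bond and by the solvation of the two ions. It concluded that the step should run downhill, by less than for the heavier halides.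

Now the numbers, and first their convention: unless something else is named, an energy here is an electronic energy at ωB97M-V/def2-TZVP on geometries from B3LYP-D3(BJ)/ma-def2-SVP (with p functions on hydrogen) in a conductor-like polarizable continuum model of acetonitrile, and a barrier is counted from the separated molecules; the geometries were optimised in that medium too. The calculation gives a barrier in electronic energy above the separated molecules at ωB97M-V/def2-TZVP//B3LYP-D3(BJ)/ma-def2-SVP (with p functions on hydrogen) in a conductor-like polarizable continuum model of acetonitrile that comes to 20.0 kcal/mol. The blind forecast of 31.0 kcal/mol for the barrier in electronic energy above the separated molecules at ωB97M-V/def2-TZVP//B3LYP-D3(BJ)/ma-def2-SVP (with p functions on hydrogen) in a conductor-like polarizable continuum model of acetonitrile was 11.0 kcal/mol too high.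

This figure is the starting point for the other kinds of energy. Counting zero-point energy, the step has a barrier in electronic energy with zero-point energy above the separated molecules at ωB97M-V/def2-TZVP//B3LYP-D3(BJ)/ma-def2-SVP (with p functions on hydrogen) in a conductor-like polarizable continuum model of acetonitrile that comes to 21.5 kcal/mol. Next comes a barrier in enthalpy above the separated molecules at ωB97M-V/def2-TZVP//B3LYP-D3(BJ)/ma-def2-SVP (with p functions on hydrogen) in a conductor-like polarizable continuum model of acetonitrile that comes to 21.1 kcal/mol.

The free energy of activation is the free-energy difference between the saddle point and the separated molecules, the quantity that enters a rate constant in transition-state theory.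

The harmonic treatment yields a barrier in free energy (harmonic, 1 atm) above the separated molecules at ωB97M-V/def2-TZVP//B3LYP-D3(BJ)/ma-def2-SVP (with p functions on hydrogen) in a conductor-like polarizable continuum model of acetonitrile that comes to 32.0 kcal/mol. Going from electronic energy to free energy (harmonic, 1 atm) at B3LYP-D3(BJ)/ma-def2-SVP (with p functions on hydrogen) in a conductor-like polarizable continuum model of acetonitrile raises the barrier, counted from the separated molecules, by 12.0 kcal/mol. Treating the low modes after Grimme, the calculation arrives at a barrier in free energy (low modes after Grimme, 1 atm) above the separated molecules at ωB97M-V/def2-TZVP//B3LYP-D3(BJ)/ma-def2-SVP (with p functions on hydrogen) in a conductor-like polarizable continuum model of acetonitrile that comes to 32.3 kcal/mol.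

The standard state is the remaining choice. In the harmonic treatment it leads to a barrier in free energy (harmonic, 1 M) above the separated molecules at ωB97M-V/def2-TZVP//B3LYP-D3(BJ)/ma-def2-SVP (with p functions on hydrogen) in a conductor-like polarizable continuum model of acetonitrile that comes to 30.1 kcal/mol. With the low modes after Grimme, the step shows a barrier in free energy (low modes after Grimme, 1 M) above the separated molecules at ωB97M-V/def2-TZVP//B3LYP-D3(BJ)/ma-def2-SVP (with p functions on hydrogen) in a conductor-like polarizable continuum model of acetonitrile that comes to 30.4 kcal/mol.

That leaves where the step leads. The path ends with a reaction energy of -1.9 kcal/mol in electronic energy between the minima at the two ends of the path at ωB97M-V/def2-TZVP//B3LYP-D3(BJ)/ma-def2-SVP (with p functions on hydrogen) in a conductor-like polarizable continuum model of acetonitrile. The geometry functional gives a reaction energy of -11.6 kcal/mol in electronic energy between the minima at the two ends of the path at B3LYP-D3(BJ)/ma-def2-SVP (with p functions on hydrogen) in a conductor-like polarizable continuum model of acetonitrile. The two sides have a reaction energy of 1.4 kcal/mol in electronic energy between the separate, relaxed molecules of the two sides at ωB97M-V/def2-TZVP//B3LYP-D3(BJ)/ma-def2-SVP (with p functions on hydrogen) in a conductor-like polarizable continuum model of acetonitrile. The blind forecast of -8.0 kcal/mol for the reaction energy in electronic energy between the separate, relaxed molecules of the two sides at ωB97M-V/def2-TZVP//B3LYP-D3(BJ)/ma-def2-SVP (with p functions on hydrogen) in a conductor-like polarizable continuum model of acetonitrile was 9.4 kcal/mol too low. The def2-TZVP basis has no diffuse functions, and so puts the fluoride ion too high in energy. B3LYP-D3(BJ)/ma-def2-SVP has them, and is the better guide here: it gives this step an electronic reaction energy of -11.6 kcal/mol between the two ends of the path.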